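Looking at the two drawn molecules, the forecaster thought of a cycloaddition that should close a ring in a single step. The structures themselves say this much: `[CH:2]#[N+:3][O-:7]` is a three-atom chain of carbon, nitrogen and oxygen with a positive formal charge on nitrogen and a negative one on oxygen, and `CC(C)(C)/[CH:5]=[CH:9]/[N+](=O)[O-]` is a trans alkene with a tert-butyl group on one carbon and a nitro group on the other. The product `CC(C)(C)[C@@H:5]1[CH:2]=[N:3][O:7][C@H:9]1[N+](=O)[O-]` is a five-membered ring that keeps both substituents. C2-C5 forms and O7-C9 forms. C5 carries the tert-butyl group and C9 carries the nitro group.

The forecaster reasoned that the unsubstituted three-atom partner should be a reactive one, so that the intrinsic barrier would be moderate. It reasoned that the nitro group would pull electrons out of the alkene, and that this should bring the barrier down through donation from the filled orbital of the chain into the empty orbital of the alkene. The forecaster argued that this empty orbital should weigh on the carbon remote from the nitro group, so that the chain's carbon would bond there at a fairly close distance. The tert-butyl group was expected to push that new carbon-carbon contact out somewhat and to give back some of the electronic advantage. The oxygen end was expected to stand at a long distance from the nitro-bearing carbon at the top of the climb. The forecaster assumed that the complex of the two molecules would lie a little below the free molecules, and it guessed its barrier from that complex. Since the ring closure should release a great deal of energy, the forecaster concluded that the transition state would come early on the path.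

Now to the calculation, and names come before anything else: partner A is `[CH:2]#[N+:3][O-:7]`, which bears C2, N3 and O7, and partner B is `CC(C)(C)/[CH:5]=[CH:9]/[N+](=O)[O-]`, which bears C5 and C9. At the saddle point the reacting atoms form a ring of five atoms, and the path runs in one stage. The optimised saddle point has C2-C5 measuring 2.13 Å at the transition state. On that carbon-carbon distance, the forecast of 2.20 Å for C2-C5 was 0.07 Å too long, which counts as a hit. The other new contact is found as O7-C9 measuring 2.35 Å. The forecast of 2.60 Å for O7-C9 was 0.25 Å too long. For scale, the finished ring shows C2-C5 measuring 1.51 Å at the product end of the path and O7-C9 measuring 1.39 Å.

How far along are the bonds at that geometry? A word on the bookkeeping: bond orders are Wiberg bond orders in the IAO basis and charges are IAO charges, at B3LYP-D3(BJ)/def2-SVP. By that count C2-C5 has made 35% of its change in bond order at the transition state, and O7-C9 has made 20% of its change in bond order. The bonds already present have moved as well, with C5-C9 with a bond order of 1.55 and C2-N3 with a bond order of 2.12. In the mean, on average the two forming bonds stand at 28% of their change in bond order. Regarding the place of the saddle point on the path, the blind forecast that the transition state would be early holds: the transition state is early.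

What about the orbitals and the flow of charge between the two molecules? The computed frontier levels say that the gap from the HOMO of partner A to the LUMO of partner B at B3LYP-D3(BJ)/def2-SVP, 5.2 eV, is smaller than the gap from the HOMO of partner B to the LUMO of partner A at B3LYP-D3(BJ)/def2-SVP, 8.2 eV. In terms of electrons moved, partner A has given up 0.03 e of charge at the transition state.

That leaves the energies, and the convention for them is this: what follows is electronic energy at ωB97M-V/def2-TZVP on geometries from B3LYP-D3(BJ)/def2-SVP in the gas phase wherever nothing else is named, with each barrier counted from the complex of the two partners. The ring closure comes out with a reaction energy of -43.6 kcal/mol in electronic energy between the minima at the two ends of the path at ωB97M-V/def2-TZVP//B3LYP-D3(BJ)/def2-SVP in the gas phase. The cost of bending each molecule into its saddle-point shape is also available, and the electronic distortion energy of partner B at B3LYP-D3(BJ)/def2-SVP in the gas phase, 8.0 kcal/mol, is smaller than that of partner A, 18.0 kcal/mol. For the height of the climb itself the calculation finds a barrier of 20.5 kcal/mol in electronic energy above the complex of the two partners at ωB97M-V/def2-TZVP//B3LYP-D3(BJ)/def2-SVP in the gas phase. Against this figure, the blind forecast of 11.0 kcal/mol for the barrier in electronic energy above the complex of the two partners at ωB97M-V/def2-TZVP//B3LYP-D3(BJ)/def2-SVP in the gas phase was 9.5 kcal/mol too low.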